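A step to work through from the drawing. The azine `C[c:3]1[n:11][n:10][cH:5][n:7][n:9]1` has a methyl group on C3 and a hydrogen on C5, and each of these ring carbons has two ring nitrogens next to it: N9 and N11 beside C3, N7 and N10 beside C5. The alkene `c1ccc(S[CH:2]=[CH2:4])cc1` has a sulfur atom with its phenyl ring on C2, and C4 is the methylene end. The product is `C[C@:3]12[N:11]=[N:10][C@H:5]([N:7]=[N:9]1)[C@@H:2](Sc1ccccc1)[CH2:4]2`.

Two bonds form: C3-C4 and C5-C2. So the carbon with the methyl group ends up bonded to the methylene end, and the ring carbon with the hydrogen ends up bonded to the carbon with the sulfur. C4-C2 drops to a single bond. C3-N9, C3-N11, N7-C5 and N10-C5 drop to single bonds, and N9-N7 and N11-N10 rise to double bonds. The step drawn here, read from left to right, is a Diels-Alder reaction of an azine with an alkene.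

The saddle point and the minima on both sides were optimised at B3LYP-D3(BJ)/def2-SVP, and every other level below is a single point on those geometries. How high is the saddle point above the two separated molecules? How much energy lies between the two sides? How far do these two numbers differ from level to level?

The level is B3LYP-D3(BJ)/def2-SVP in the gas phase and the energies are given in electronic energy, unless something else is named; a barrier is counted from the separated molecules. The geometry's own level comes first, and the calculation finds a barrier of 8.4 kcal/mol in electronic energy above the separated molecules at B3LYP-D3(BJ)/def2-SVP in the gas phase. Between the two sides lies a reaction energy of -21.6 kcal/mol in electronic energy between the separate, relaxed molecules of the two sides at B3LYP-D3(BJ)/def2-SVP in the gas phase.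

Now the basis set alone, with the functional of the geometry's level kept. The climb comes out as a barrier of 7.6 kcal/mol in electronic energy above the separated molecules at B3LYP-D3(BJ)/6-31G(d)//B3LYP-D3(BJ)/def2-SVP in the gas phase. The two sides are separated by a reaction energy of -23.6 kcal/mol in electronic energy between the separate, relaxed molecules of the two sides at B3LYP-D3(BJ)/6-31G(d)//B3LYP-D3(BJ)/def2-SVP in the gas phase. In electronic energy in the gas phase, the change from B3LYP-D3(BJ)/def2-SVP to B3LYP-D3(BJ)/6-31G(d)//B3LYP-D3(BJ)/def2-SVP moves the barrier, counted from the separated molecules, by 0.8 kcal/mol, which counts as about the same.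

Then the functional, with the basis set of the geometry's level kept. The same saddle point gives a barrier of 5.0 kcal/mol in electronic energy above the separated molecules at PBE0-D3(BJ)/def2-SVP//B3LYP-D3(BJ)/def2-SVP in the gas phase. For the two sides, the computed value is a reaction energy of -30.5 kcal/mol in electronic energy between the separate, relaxed molecules of the two sides at PBE0-D3(BJ)/def2-SVP//B3LYP-D3(BJ)/def2-SVP in the gas phase. In electronic energy in the gas phase, the change from B3LYP-D3(BJ)/def2-SVP to PBE0-D3(BJ)/def2-SVP//B3LYP-D3(BJ)/def2-SVP lowers the barrier, counted from the separated molecules, by 3.4 kcal/mol.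

A different functional again, on that same basis set. Here the climb is a barrier of 12.4 kcal/mol in electronic energy above the separated molecules at ωB97X-D/def2-SVP//B3LYP-D3(BJ)/def2-SVP in the gas phase. The two sides come with a reaction energy of -25.7 kcal/mol in electronic energy between the separate, relaxed molecules of the two sides at ωB97X-D/def2-SVP//B3LYP-D3(BJ)/def2-SVP in the gas phase. In electronic energy in the gas phase, the change from B3LYP-D3(BJ)/def2-SVP to ωB97X-D/def2-SVP//B3LYP-D3(BJ)/def2-SVP raises the barrier, counted from the separated molecules, by 4.0 kcal/mol.

That functional stays for the last two levels, each with a change of basis set. The first of these pairs the saddle point with a barrier of 13.4 kcal/mol in electronic energy above the separated molecules at ωB97X-D/6-311+G(d,p)//B3LYP-D3(BJ)/def2-SVP in the gas phase. Its value for the two sides is a reaction energy of -24.2 kcal/mol in electronic energy between the separate, relaxed molecules of the two sides at ωB97X-D/6-311+G(d,p)//B3LYP-D3(BJ)/def2-SVP in the gas phase. In electronic energy in the gas phase, the change from B3LYP-D3(BJ)/def2-SVP to ωB97X-D/6-311+G(d,p)//B3LYP-D3(BJ)/def2-SVP raises the barrier, counted from the separated molecules, by 5.0 kcal/mol. The second gives a barrier of 16.4 kcal/mol in electronic energy above the separated molecules at ωB97X-D/def2-TZVP//B3LYP-D3(BJ)/def2-SVP in the gas phase. Between the two sides it has a reaction energy of -20.6 kcal/mol in electronic energy between the separate, relaxed molecules of the two sides at ωB97X-D/def2-TZVP//B3LYP-D3(BJ)/def2-SVP in the gas phase. In electronic energy in the gas phase, the change from B3LYP-D3(BJ)/def2-SVP to ωB97X-D/def2-TZVP//B3LYP-D3(BJ)/def2-SVP raises the barrier, counted from the separated molecules, by 8.0 kcal/mol.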